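`C[N+:9]([C-:4](c1ccccc1F)[CH:6]=[CH2:2])=[CH2:8]`

One group differs between the two structures: the group on C4 is 2-fluorophenyl in one reaction and cyclobutyl in the other. The 2-fluorophenyl member is drawn as `C[N+:9]([C-:4](c1ccccc1F)[CH:6]=[CH2:2])=[CH2:8]>>C[N:9]1[C:4](c2ccccc2F)=[CH:6][CH2:2][CH2:8]1`, and the cyclobutyl member as `C[N+:9]([C-:4](C1CCC1)[CH:6]=[CH2:2])=[CH2:8]>>C[N:9]1[C:4](C2CCC2)=[CH:6][CH2:2][CH2:8]1`. In the aryl group, the fluorine stands on the ring carbon next to the one attached to C4. The cyclobutyl group is a saturated four-membered carbon ring.

Reading the drawing of the reactant: C4 carries the minus sign and N9 the plus sign, C8 is the methylene end on N9, and C2 is the methylene end on C6. The product `C[N:9]1[CH2:8][CH2:2][CH:6]=[C:4]1c1ccccc1F` has a five-membered ring containing the nitrogen. C8-C2 is the new bond. N9-C8 drops to a single bond, C6-C2 drops to a single bond, and C4-C6 rises to a double bond.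

Where does the varied group sit relative to all this? C4 keeps its three neighbours, but it is one end of C4-C6 and is also bonded to N9. The new bond lies further off: C4 is two bonds from C2 through C6, and two bonds from C8 through N9.

So the open questions: what does swapping this group do to the barrier? What happens at the two ends of the new bond, C8 and C2? Where does each member end up?

Barriers are counted from the reactant at its lowest located minimum; unless something else is named they are given in electronic energy, in the gas phase, at ωB97M-V/def2-TZVP//B3LYP-D3(BJ)/def2-SVP. Going from the 2-fluorophenyl member to the cyclobutyl member lowers the barrier in electronic energy above the reactant at its lowest located minimum at ωB97M-V/def2-TZVP//B3LYP-D3(BJ)/def2-SVP in the gas phase by 2.4 kcal/mol, from 10.6 kcal/mol to 8.2 kcal/mol.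

Now the two transition states. The bond orders are of Wiberg's kind, in the IAO basis and the charges are IAO charges, at B3LYP-D3(BJ)/def2-SVP. The transition state is early in both members.

The new bond C8-C2 is the place to begin, with its end C2 in view: the two members are about the same in the share of its change in bond order that C8-C2 has made and the charge on C2, all at the transition state.

That leaves C8, the end of the new bond attached to N9. At this atom, the charge on C8 at the transition state of the cyclobutyl member, -0.27 e, is more negative than that at the transition state of the 2-fluorophenyl member, -0.24 e.

Next, the end of the path, where each member has reached its ring product. The reaction energy in electronic energy between the separate, relaxed molecules of the two sides at ωB97M-V/def2-TZVP//B3LYP-D3(BJ)/def2-SVP in the gas phase for the cyclobutyl member, -49.3 kcal/mol, is lower than that for the 2-fluorophenyl member, -44.7 kcal/mol.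

One more pair of barriers, from the method behind the geometries. The barrier in electronic energy above the reactant at its lowest located minimum at B3LYP-D3(BJ)/def2-SVP in the gas phase for the cyclobutyl member, 9.6 kcal/mol, is lower than that for the 2-fluorophenyl member, 12.0 kcal/mol.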